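All four paths start from the same two molecules, the diene `[CH2:6]=[CH:4][C:8](=[CH2:2])F` and the aldehyde `[O:9]=[CH:7]C1CC1`, and all four do the same kind of job. The carbon-oxygen double bond of the aldehyde adds across the two methylene ends of the diene, C2 and C6, and a six-membered ring with one oxygen in it closes. C8 carries the fluorine and sits inside the diene, bonded to C2 on one side and C4 on the other. C7 is the aldehyde carbon, which keeps its cyclopropyl group throughout, and O9 is the aldehyde oxygen. Two bonds form in every case, one to C7 and one to O9. C8-C4 rises to a double bond, and C2-C8, C4-C6 and C7-O9 each drop to a single bond. At the transition state the reacting atoms form a ring of six atoms on all four paths.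

The fork is a matter of which diene end takes which aldehyde atom. If C2 bonds to C7 and C6 bonds to O9, the new bonds are C2-C7 and C6-O9, and the product is the meta one, `F[C:8]1=[CH:4][CH2:6][O:9][C@H:7](C2CC2)[CH2:2]1`. If C6 bonds to C7 and C2 bonds to O9, the new bonds are C6-C7 and C2-O9, and the product is the para one, `FC1=CC[C@H](C2CC2)OC1`. With labels, the meta reaction is `F[C:8]([CH:4]=[CH2:6])=[CH2:2].C1CC1[CH:7]=[O:9]>>F[C:8]1=[CH:4][CH2:6][O:9][C@H:7](C2CC2)[CH2:2]1` and the para reaction is `F[C:8]([CH:4]=[CH2:6])=[CH2:2].C1CC1[CH:7]=[O:9]>>F[C:8]1=[CH:4][CH2:6][C@H:7](C2CC2)[O:9][CH2:2]1`. In the meta product C2 stands between C8 and C7 along the ring. In the para product C4 and C6 stand between them on one side, and C2 and O9 on the other. Each of these two ways of joining the molecules comes in an exo and an endo form. Within a pair the bonds and the product are identical, and only the geometry of the transition state differs. Does the aldehyde carbon go to C2 or to C6? Within each pair, which form has the lower barrier?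

By bond order is meant the Wiberg bond order in the IAO basis, at B3LYP-D3(BJ)/def2-SVP. With that measure in hand, how far has each new bond come at the transition state? Take the meta bonds in the exo form: C2-C7 has covered 48% of the way to its product bond order at the transition state of the exo meta path, and C6-O9 has covered 37% of the way to its product bond order. The endo form of this pair reads in the same terms: C2-C7 has covered 49% of the way to its product bond order at the transition state of the endo meta path, and C6-O9 has covered 38% of the way to its product bond order. Now the para bonds in the exo form: C6-C7 has covered 46% of the way to its product bond order at the transition state of the exo para path, and C2-O9 has covered 40% of the way to its product bond order. Their endo form comes next: C6-C7 has covered 49% of the way to its product bond order at the transition state of the endo para path, and C2-O9 has covered 39% of the way to its product bond order.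

How evenly do the two new bonds move? For the meta pair the calculation has a synchronicity of 0.87 at the transition state of the exo meta path and a synchronicity of 0.88 at the transition state of the endo meta path. The para pair shows a synchronicity of 0.92 at the transition state of the exo para path and a synchronicity of 0.88 at the transition state of the endo para path. As for where the saddle point stands along the way, the transition state is central in all four paths.

Now the heights of the four paths. The level is ωB97M-V/def2-TZVP//B3LYP-D3(BJ)/def2-SVP in the gas phase and the energies are given in electronic energy, unless something else is named; a barrier is counted from the separated molecules. In rising order of the barrier in electronic energy above the separated molecules at ωB97M-V/def2-TZVP//B3LYP-D3(BJ)/def2-SVP in the gas phase: the endo meta path, 27.0 kcal/mol; the exo meta path, 28.6 kcal/mol; the endo para path, 32.4 kcal/mol; the exo para path, 33.5 kcal/mol. Within the meta pair, the endo meta path is favoured over the exo meta path, of the paths computed, and the barrier in electronic energy above the separated molecules at ωB97M-V/def2-TZVP//B3LYP-D3(BJ)/def2-SVP in the gas phase of the endo meta path lies 1.6 kcal/mol below that of the exo meta path. Across the fork, keeping to the endo form, the barrier in electronic energy above the separated molecules at ωB97M-V/def2-TZVP//B3LYP-D3(BJ)/def2-SVP in the gas phase of the endo para path lies 5.4 kcal/mol above that of the endo meta path. The four paths span a range of 6.5 kcal/mol between the lowest and the highest value of the barrier in electronic energy above the separated molecules at ωB97M-V/def2-TZVP//B3LYP-D3(BJ)/def2-SVP in the gas phase in the series. Beside these stand two figures from the geometry calculation, a barrier of 22.6 kcal/mol in electronic energy above the separated molecules at B3LYP-D3(BJ)/def2-SVP in the gas phase on the endo meta path and a barrier of 24.2 kcal/mol in electronic energy above the separated molecules at B3LYP-D3(BJ)/def2-SVP in the gas phase on the exo meta path.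

Now the product side of the fork. In rising order of the reaction energy in electronic energy between the separate, relaxed molecules of the two sides at ωB97M-V/def2-TZVP//B3LYP-D3(BJ)/def2-SVP in the gas phase: the endo meta path, -24.5 kcal/mol, and the exo meta path, -24.5 kcal/mol, about the same; the endo para path, -23.0 kcal/mol, and the exo para path, -23.0 kcal/mol, about the same. Does the reaction energy go along with the barrier here? Among the four paths, in every pair that differs in both, the lower barrier in electronic energy above the separated molecules at ωB97M-V/def2-TZVP//B3LYP-D3(BJ)/def2-SVP in the gas phase goes with the lower reaction energy between the separate, relaxed molecules of the two sides; in two further pairs the barrier differs though the reaction energy does not.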